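In `c1cc([N:8]=[C:7]=[N:5]c2ccoc2)co1.C[C:4](=[O:6])[OH:1]>>C[C:4]([O:6]/[C:7]([NH:8]c1ccoc1)=[N:5]\c1ccoc1)=[O:1]` two bonds form, N8-H1 and C7-O6, and one breaks, O1-H1. H1 passes from O1 of the acid `C[C:4](=[O:6])[OH:1]` to N8 of `[C:7](=[N:8]c1ccoc1)=[N:5]c1ccoc1`, and O6 of the same acid attaches to C7, the carbon between N5 and N8. As drawn, N8-C7 drops to a single bond, O6-C4 drops to a single bond, and C4-O1 rises to a double bond.

What is changed in the pair? In this 3-furyl member the ring stands on N8, an atom that gains a bond, and a second such ring stands on N5. The cyano member starts from `N#C[N:8]=[C:7]=[N:5]C#N` and the same acid, with a cyano group on N8 and another on N5. What does this exchange do to the barrier? What happens at the transition state to each bond that forms or breaks, and what happens to the charges on the reacting atoms?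

The barrier comes first. Energies are given in electronic energy at ωB97M-V/def2-TZVP//B3LYP-D3(BJ)/def2-SVP in the gas phase, unless something else is named, and a barrier is counted from the complex of the two partners. The calculation finds that going from the cyano member to the 3-furyl member raises the barrier in electronic energy above the complex of the two partners at ωB97M-V/def2-TZVP//B3LYP-D3(BJ)/def2-SVP in the gas phase by 5.6 kcal/mol, from 12.6 kcal/mol to 18.2 kcal/mol.

Now each transition state, one bond at a time. Charges are IAO charges and bond orders are Wiberg bond orders in the IAO basis, at B3LYP-D3(BJ)/def2-SVP. The group stands on N8. The next bond to ask about is N8-H1: how far has it come? In the optimised structures, the share of its change in bond order that N8-H1 has made at the transition state of the cyano member, 17%, is smaller than that at the transition state of the 3-furyl member, 48%.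

H1 reaches N8 from O1. How far has O1-H1 gone in each member? Here the share of its change in bond order that O1-H1 has made at the transition state of the cyano member, 9%, is smaller than that at the transition state of the 3-furyl member, 48%. Within the 3-furyl member, N8-H1 and O1-H1 are about equally far along at the transition state of the 3-furyl member.

That leaves C7-O6, the bond to the carbon between the two substituted nitrogens. For this bond, the share of its change in bond order that C7-O6 has made at the transition state of the cyano member, 31%, and that at the transition state of the 3-furyl member, 33%, are about the same. Within the cyano member, C7-O6 is further along than O1-H1 at the transition state of the cyano member.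

Where does each transition state stand on the path as a whole? The transition state of the cyano member is early, and the transition state of the 3-furyl member is central.

Where does the step end? On the computed path, the reaction energy in electronic energy between the minima at the two ends of the path at ωB97M-V/def2-TZVP//B3LYP-D3(BJ)/def2-SVP in the gas phase for the cyano member, -16.3 kcal/mol, is lower than that for the 3-furyl member, -7.2 kcal/mol.

What charge sits on the reacting atoms at these two transition states? Beginning with the ends of the N8-H1 bond, the charge on N8 at the transition state of the cyano member, -0.35 e, is more negative than that at the transition state of the 3-furyl member, -0.31 e, and the charge on H1 at the transition state of the cyano member, 0.35 e, is more positive than that at the transition state of the 3-furyl member, 0.30 e. Then the two ends of the C7-O6 bond: the charge on C7 at the transition state of the 3-furyl member, 0.41 e, is more negative than that at the transition state of the cyano member, 0.46 e, and the charge on O6 at the transition state of the 3-furyl member, -0.48 e, is more negative than that at the transition state of the cyano member, -0.41 e. O1 remains, the atom that gives up H1: the charge on O1 at the transition state of the 3-furyl member, -0.47 e, is more negative than that at the transition state of the cyano member, -0.42 e.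

Does the charge on O1 at the transition state go along with the barrier in this pair?

In this pair the lower barrier in electronic energy above the complex of the two partners at ωB97M-V/def2-TZVP//B3LYP-D3(BJ)/def2-SVP in the gas phase goes with the less negative charge on O1 at the transition state.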